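I start with what is drawn. The reactant is `C/[CH:1]=[CH:4]\[CH2:2][O:7]/[CH:6]=[CH:8]/CO`. C1 carries a methyl group and is doubly bonded to C4. C4 is joined to the methylene C2, and C2 hangs on the oxygen O7. On the other side of O7 sits C6, doubly bonded to C8. C8 carries a hydroxymethyl group. That makes six atoms in a row, from C1 round to C8.

The product is `C[C@H:1]([CH:4]=[CH2:2])[C@H:8](CO)[CH:6]=[O:7]`. I compare the two drawings. C8-C1 forms. O7-C2 breaks. C6-O7 rises to a double bond, giving the aldehyde. C2-C4 rises to a double bond, giving the terminal vinyl group. C8-C6 drops to a single bond. C4-C1 drops to a single bond. The reacting atoms form a ring of six atoms at the transition state, and the shape is a boat. C1 and C8 each end up with four different neighbours, so both stereocentres come from this one step.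

What would one expect from the structures alone? The forecaster reasoned that the carbon-oxygen bond is polar and that the oxygen could support positive character at the allylic end. It reasoned that the methyl group on C1 and the hydroxymethyl group on C8 would hamper the closing of the new bond, so the carbon-carbon bond should trail the carbon-oxygen bond. From a long forming distance the forecaster inferred that the transition state should be early. It expected a single transition state with no intermediate on the way. For the height, the forecaster thought that an unactivated ether of this kind should need a fair climb, and that the boat shape would add a penalty.

Now I walk the path. I need two conventions before any number. On energies: unless something else is named, an energy here is an electronic energy at B3LYP-D3(BJ)/def2-SVP in the gas phase, and a barrier is counted from the minimum at the reactant end of the path. On bonds: by bond order is meant the Wiberg bond order in the IAO basis, by charge the IAO charge.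

I stop on the reactant side of the summit and look at the two ends of the six-atom chain. The calculation finds that at 25% of the stretch of the path in which the bonds change the electronic energy at B3LYP-D3(BJ)/def2-SVP in the gas phase is 29.5 kcal/mol above the minimum at the reactant end of the path, with C8-C1 at 2.60 Å (bond order 0.13), O7-C2 at 1.85 Å (0.55).

Where is the summit itself? The transition state comes at 38% of the stretch of the path in which the bonds change. On its position: the blind forecast that the transition state would be early does not hold: judged by how far the bond changes have come, the transition state is central.

How high is it? The path's own top stands at a barrier of 31.6 kcal/mol in electronic energy above the minimum at the reactant end of the path at B3LYP-D3(BJ)/def2-SVP in the gas phase. A second energy on the same geometry yields a barrier of 37.9 kcal/mol in electronic energy above the minimum at the reactant end of the path at ωB97M-V/def2-TZVP//B3LYP-D3(BJ)/def2-SVP in the gas phase. As for the height, the blind forecast of 33.0 kcal/mol for the barrier in electronic energy above the minimum at the reactant end of the path at B3LYP-D3(BJ)/def2-SVP in the gas phase was 1.4 kcal/mol too high, which counts as a hit.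

Which of the two bonds is further along there? At the transition state, O7-C2 is further along than C8-C1. I check the midpoints of each change. O7-C2 is half changed at 31% of the stretch of the path in which the bonds change. C8-C1 is half changed at 57% of that stretch. Now the sequence. The blind forecast that O7-C2 would change before C8-C1 along the path holds: along the path C8-C1 lags behind O7-C2.

I move on to the product end and look again at the same two distances. Here at 98% of the stretch of the path in which the bonds change the electronic energy at B3LYP-D3(BJ)/def2-SVP in the gas phase is 4.1 kcal/mol above the minimum at the reactant end of the path, with C8-C1 at 1.70 Å (bond order 0.88), O7-C2 at 2.55 Å (0.02).

One question is left: how many stages does the path have? The blind forecast that the path would run in one stage holds: along the path the bonds change in one stage.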